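`[CH:8]#[N+:6][CH2-:7].C1CC1[N:2]=[CH2:3]`

The bonds to be made and broken among C8, C3, C7 and N2 are read straight off the drawing: `[CH:8]#[N+:6][CH2-:7].C1CC1[N:2]=[CH2:3]>>C1CC1[N:2]1[CH2:7][N:6]=[CH:8][CH2:3]1`. The step drawn here, read from left to right, is a 1,3-dipolar cycloaddition of a nitrile ylide to an imine. On the left stands the nitrile ylide, a chain of three heavy atoms: C8 carries one hydrogen and is triple-bonded to N6, which bears a formal plus charge, and N6 is joined to C7, a methylene carbon with a formal minus charge. Beside it stands the imine, whose N2 carries a cyclopropyl group and is double-bonded to C3, a methylene end. On the right is one neutral molecule, built on a five-membered ring of N2, C7, N6, C8 and C3. C8-C3 forms, and C7-N2 forms. C3-N2 drops to a single bond, and the triple bond at C8 becomes a double bond to N6. No pair of atoms bonded on the left comes apart on the right. The comparison is of electronic energies in the gas phase; by reaction energy is meant the difference between the separate, relaxed molecules of the two sides; one set of geometries, optimised at B3LYP-D3(BJ)/def2-SVP, serves both levels. From B3LYP/def2-SVP to B3LYP-D3(BJ)/def2-SVP this step's reaction energy goes from -56.2 kcal/mol to -61.7 kcal/mol, a shift of -5.5 kcal/mol. In this class, with 45 steps counted, the same change of level shifts the reaction energy by -6.8 kcal/mol in the median, by -8.8 kcal/mol to -5.6 kcal/mol in eight of ten; this step is among those counted and lies over that span. As to a further step of the class, take 6.8 kcal/mol off its reaction energy at B3LYP/def2-SVP to estimate the one at B3LYP-D3(BJ)/def2-SVP; the margin is 2.0 kcal/mol (how far the span above reaches from its median); it is the shift's spread that the margin measures: how near either level comes to the true value is another matter. This step by the rule: -56.2 kcal/mol less 6.8 kcal/mol comes to -63.0 kcal/mol, against -61.7 kcal/mol at B3LYP-D3(BJ)/def2-SVP; the difference, 1.3 kcal/mol, is inside the margin; a step beyond the span's end nearer the median can still lie inside the margin, which is the span's longer side.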